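Student: How high is the barrier of this step, and is it a single number?

Tutor: Start with the bonds in `O=[C:3]=[C:8](Br)Br.C[C:6]#[CH:2]>>C[C:6]1=[CH:2][C:8](Br)(Br)[C:3]1=O`: C8-C2 and C3-C6 are the two that form. C8-C3 drops to a single bond, and the triple bond C6-C2 ends up as a double bond in the drawn product. The product is a four-membered ring carrying a carbonyl group, two bromines on one carbon and a methyl group on another. The carbonyl carbon is C3, the bromines stand on C8, the methyl group stands on C6, and C2 keeps its hydrogen.

As drawn, from left to right, this step is a [2+2] cycloaddition of a ketene with an alkyne to a cyclobutenone.

Now two questions are open. How high is the saddle point between these two ends? And what happens to that height as we change the kind of energy we quote?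

Let us fix our terms: the level is ωB97M-V/def2-TZVP//B3LYP-D3(BJ)/def2-SVP in the gas phase and the energies are given in electronic energy, unless something else is named; a barrier is counted from the separated molecules. For this step, the calculation gives a barrier of 23.1 kcal/mol in electronic energy above the separated molecules at ωB97M-V/def2-TZVP//B3LYP-D3(BJ)/def2-SVP in the gas phase.

The next term to bring in is zero-point energy. Zero-point energy is the vibrational energy that a molecule keeps even at absolute zero. With this term included, the step has a barrier of 23.4 kcal/mol in electronic energy with zero-point energy above the separated molecules at ωB97M-V/def2-TZVP//B3LYP-D3(BJ)/def2-SVP in the gas phase. Going from electronic energy to electronic energy with zero-point energy at B3LYP-D3(BJ)/def2-SVP in the gas phase moves the barrier, counted from the separated molecules, by 0.3 kcal/mol, which counts as about the same.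

Next, the step has a barrier of 22.8 kcal/mol in enthalpy above the separated molecules at ωB97M-V/def2-TZVP//B3LYP-D3(BJ)/def2-SVP in the gas phase. Going from electronic energy to enthalpy at B3LYP-D3(BJ)/def2-SVP in the gas phase moves the barrier, counted from the separated molecules, by 0.3 kcal/mol, which counts as about the same.

Then we turn to free energy, taken in the harmonic treatment to begin with. The step now has a barrier of 34.8 kcal/mol in free energy (harmonic, 1 atm) above the separated molecules at ωB97M-V/def2-TZVP//B3LYP-D3(BJ)/def2-SVP in the gas phase. Going from electronic energy to free energy (harmonic, 1 atm) at B3LYP-D3(BJ)/def2-SVP in the gas phase raises the barrier, counted from the separated molecules, by 11.7 kcal/mol.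

The treatment of low modes is the next setting to change. With that change, the calculation finds a barrier of 35.0 kcal/mol in free energy (low modes after Grimme, 1 atm) above the separated molecules at ωB97M-V/def2-TZVP//B3LYP-D3(BJ)/def2-SVP in the gas phase.

The last setting is the standard state. In the harmonic treatment, the new standard state gives a barrier of 32.9 kcal/mol in free energy (harmonic, 1 M) above the separated molecules at ωB97M-V/def2-TZVP//B3LYP-D3(BJ)/def2-SVP in the gas phase. With the low modes treated after Grimme, it gives a barrier of 33.1 kcal/mol in free energy (low modes after Grimme, 1 M) above the separated molecules at ωB97M-V/def2-TZVP//B3LYP-D3(BJ)/def2-SVP in the gas phase.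

Where does the step lead?

The path ends with a -50.1 kcal/mol reaction energy in electronic energy between the minima at the two ends of the path at B3LYP-D3(BJ)/def2-SVP in the gas phase.

It also ends with a -49.1 kcal/mol reaction energy in electronic energy between the minima at the two ends of the path at ωB97M-V/def2-TZVP//B3LYP-D3(BJ)/def2-SVP in the gas phase.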